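`CS[C:5]1=[C:4](C)[C@H:3]2[N:11]=[N:7][C@:9]1(C)[N:10]=[N:6]2`

Start with the two carbons that lose nitrogen, because they do not carry the same things. C9 bears a methyl group and C3 bears a hydrogen. A short carbon path links them: C9 is joined to C5, C5 is double bonded to C4, and C4, which bears a second methyl group, is joined to C3. The group that changes from member to member stands on C5, one bond away from C9 and two bonds away from C3. Here is the methylthio member as drawn, with its atoms numbered: `CS[C:5]1=[C:4](C)[C@H:3]2[N:11]=[N:7][C@:9]1(C)[N:10]=[N:6]2>>CS[c:5]1[c:9](C)[n:7][n:11][cH:3][c:4]1C.[N:6]#[N:10]`. The other three are the same cage with another group on C5: `CC1=C(Br)[C@]2(C)N=N[C@H]1N=N2` carries bromo, `CC1=C(CO)[C@]2(C)N=N[C@H]1N=N2` carries hydroxymethyl and `CC1=C(C(F)(F)F)[C@]2(C)N=N[C@H]1N=N2` carries trifluoromethyl.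

Two nitrogen bridges tie C9 to C3. One runs through N10 and N6, the other through N7 and N11. Two bonds break, C9-N10 and N6-C3, and the bridge through N10 and N6 leaves as dinitrogen, `N#N`. Once that bridge has gone, C9 keeps N7, C5 and its methyl group, and C3 keeps N11, C4 and its hydrogen. The organic product, `CS[c:5]1[c:4](C)[cH:3][n:11][n:7][c:9]1C`, has a six-membered aromatic ring with two neighbouring nitrogens. C9-N7, C9-C5, C3-N11 and C3-C4 are drawn single in the cage, and each gains double-bond character in that ring, while N6-N10 rises from a double to a triple bond.

As drawn, the four members fall into two pairs. In the methylthio and bromo members a heteroatom sits directly on C5: sulfur in one, bromine in the other. The sulfur carries a methyl group of its own. In the hydroxymethyl and trifluoromethyl members a carbon sits on C5, and that carbon carries an oxygen in one and three fluorines in the other. None of these groups loses or gains a bond in the reaction as drawn.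

The forecaster reasoned that the group on C5 would work only indirectly, through the ring taking shape and through the C9-N10 bond next door. It reasoned that a group giving electrons into that ring should ease the departure of the azo unit and should lower the barrier. The forecaster judged that its lone pairs would make methylthio the best donor of the four, so that barrier should be the lowest. Bromo was thought to be a weaker donor tempered by inductive pull, and it should come second. The hydroxymethyl group was thought to be close to neutral, and it should come third. The forecaster expected that the trifluoromethyl group would pull density out of the ring and give nothing back, and that its barrier would be the highest.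

Now for the energies. What follows is electronic energy at ωB97M-V/def2-TZVP on geometries from B3LYP-D3(BJ)/def2-SVP in the gas phase, with each barrier counted from the reactant at its lowest located minimum, wherever nothing else is named. The blind forecast that the barriers would rise in the order the methylthio member, the bromo member, the hydroxymethyl member and the trifluoromethyl member does not hold: in rising order of the barrier in electronic energy above the reactant at its lowest located minimum at ωB97M-V/def2-TZVP//B3LYP-D3(BJ)/def2-SVP in the gas phase: the bromo member, 1.9 kcal/mol, and the trifluoromethyl member, 2.1 kcal/mol, and the methylthio member, 2.4 kcal/mol, about the same; the hydroxymethyl member, 3.9 kcal/mol. All four barriers sit inside a range of 2.0 kcal/mol between the lowest and the highest value of the barrier in electronic energy above the reactant at its lowest located minimum at ωB97M-V/def2-TZVP//B3LYP-D3(BJ)/def2-SVP in the gas phase in the series.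

Next comes the energy of the whole reaction, from the cage to the ring plus dinitrogen. In rising order of the reaction energy in electronic energy between the separate, relaxed molecules of the two sides at ωB97M-V/def2-TZVP//B3LYP-D3(BJ)/def2-SVP in the gas phase: the bromo member, -62.7 kcal/mol; the hydroxymethyl member, -59.7 kcal/mol, and the methylthio member, -59.4 kcal/mol, and the trifluoromethyl member, -59.1 kcal/mol, about the same.

A chemist also wants a feel for the saddle point itself: how much of the bond breaking has happened by then? The bond orders are of Wiberg's kind, in the IAO basis, at B3LYP-D3(BJ)/def2-SVP. The transition state is early in all four members. In the pair with a heteroatom on C5, the two breaking bonds have made 24% of their change in bond order on average at the transition state of the methylthio member, and the two breaking bonds have made 21% of their change in bond order on average at the transition state of the bromo member. In the pair with a carbon on C5, the two breaking bonds have made 23% of their change in bond order on average at the transition state of the hydroxymethyl member, and the two breaking bonds have made 23% of their change in bond order on average at the transition state of the trifluoromethyl member.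

How evenly is the work shared between C9-N10 and N6-C3 at that point? With sulfur on C5, C9-N10 and N6-C3 are about equally far along at the transition state of the methylthio member, at a synchronicity of 0.98 at the transition state of the methylthio member. The optimised structure has lengths of 1.70 Å for C9-N10 and 1.69 Å for N6-C3 at the transition state of the methylthio member. With bromine on C5, the picture comes from a synchronicity of 0.97 at the transition state of the bromo member and lengths of 1.69 Å for C9-N10 and 1.67 Å for N6-C3 at the transition state of the bromo member. Turning to the hydroxymethyl group, the structure shows a synchronicity of 0.97 at the transition state of the hydroxymethyl member with lengths of 1.70 Å for C9-N10 and 1.68 Å for N6-C3 at the transition state of the hydroxymethyl member. With the trifluoromethyl group on C5, the saddle point has a synchronicity of 0.99 at the transition state of the trifluoromethyl member and lengths of 1.69 Å for C9-N10 and 1.68 Å for N6-C3 at the transition state of the trifluoromethyl member.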